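Student: How do I work out what it costs to split this five-membered lactam into propene and a three-membered ring?

Here is the problem in full. Take the step `C=[C:8]1N[C:1](=O)[CH2:9][CH:2]1C>>C[CH:2]=[CH2:9].C=[C:8]1N[C:1]1=O`. Which bonds change between the reactant and the products, how high is the barrier, and what is the reaction energy? Unless something else is named, an energy here is an electronic energy at B3LYP-D3/TZVP in the gas phase, and a barrier is counted from the reactant as the data set optimised it on its own. The energies are the RGD1 data set's own, at B3LYP-D3/TZVP; the set assigned the saddle point to this reaction with a trained classifier and reports no path followed from it at a DFT level; bond orders and charges are ours, at B3LYP-D3(BJ)/def2-SVP on the data set's geometries.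

Read the reactant `C=[C:8]1N[C:1](=O)[CH2:9][CH:2]1C` as drawn. The ring has five members: the nitrogen, the carbonyl carbon C1, the methylene C9, the methyl-bearing C2, and C8, which carries the exocyclic methylene group. The nitrogen is bonded to both C1 and C8. In the products, C2 and C9 sit in propene, `C[CH:2]=[CH2:9]`, and the nitrogen, C1 and C8 make up a three-membered ring, `C=[C:8]1N[C:1]1=O`, that keeps both the carbonyl oxygen and the exocyclic methylene.

Set the two sides next to each other and the list of changes can be read off. C2-C8 breaks and C9-C1 breaks, which releases the two-carbon unit. C1-C8 forms, which closes the small ring. C2-C9 rises to a double bond. The four reacting atoms C1, C8, C2 and C9 form a ring of four atoms at the transition state.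

What does that four-membered arrangement look like at the saddle point? The calculation gives lengths of 1.56 Å for C1-C8 and 2.45 Å for C2-C8 and 1.71 Å for C9-C1 at the transition state. Do the two breaking bonds stand at the same stage there? A word on the measures used: the bond orders are of Wiberg's kind, in the IAO basis and the charges are IAO charges, at B3LYP-D3(BJ)/def2-SVP on the data set's geometries. On the two breaking bonds, the bond order of C2-C8 at the transition state, 0.11, is smaller than that of C9-C1, 0.64. Expressed as shares of the change, C2-C8 has made 89% of its change in bond order at the transition state, and C9-C1 has made 33% of its change in bond order. How far has the new ring bond come? Here C1-C8 has made 78% of its change in bond order. And the bond that ends up as the propene double bond? The calculation gives a bond order of 1.26 for C2-C9. Where does the saddle point stand overall? For the whole set, the three forming and breaking bonds have made 67% of their change in bond order on average, and the transition state is late.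

Now the energies you asked about. How high is the climb when two ring bonds are given up and a three-membered ring is closed in one step? The calculation gives a 122.8 kcal/mol barrier in electronic energy at B3LYP-D3/TZVP in the gas phase (above the reactant as the data set optimised it on its own). What is the balance between the two sides? It comes out as a reaction energy of 80.4 kcal/mol in electronic energy at B3LYP-D3/TZVP in the gas phase (between the molecules of the two sides, each as the data set optimised it on its own). And for the back reaction, propene adding to the small ring? There the calculation gives a reverse barrier of 42.4 kcal/mol in electronic energy at B3LYP-D3/TZVP in the gas phase (above the separate products, each as the data set optimised it on its own).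

In short: a barrier of 122.8 kcal/mol in electronic energy at B3LYP-D3/TZVP in the gas phase (above the reactant as the data set optimised it on its own); a reaction energy of 80.4 kcal/mol in electronic energy at B3LYP-D3/TZVP in the gas phase (between the molecules of the two sides, each as the data set optimised it on its own).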